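The forecaster's first thought on seeing `FC(F)(F)c1cncc(N2C[C@H]3C[C@@H]2C[N:9]3CCC[CH2:2][Br:8])c1>>FC(F)(F)c1cncc(N2C[C@H]3C[C@@H]2C[N+:9]32CCC[CH2:2]2)c1.[Br-:8]` was that this should be a backside attack inside one molecule. The change drawn is a displacement of bromide by an amine of the same chain, which closes a ring. N9 is a bridge nitrogen of the bicycle and carries a chain of four carbons, with C2 at its far end and Br8 on C2. The second ring nitrogen of the bicycle carries a pyridine ring with a trifluoromethyl group. Between the two sides, N9-C2 forms and C2-Br8 breaks. The product holds a new five-membered ring, and it is a cation beside a bromide anion.

The forecaster reasoned that a neutral molecule would have to pull apart a cation and an anion, with electrostatics inside the molecule paying for it. It expected that cost to weigh on the barrier. The forecaster thought the tether would hold the nucleophile close, and that only a few chain rotors would be frozen. The short chain should bend the attack away from linear, at a small added cost. The forecaster judged N9 a fairly good nucleophile with an exposed lone pair, and it judged C2 open to attack as a primary carbon. Making a bridge nitrogen quaternary in a small bicycle should add some cost too. The pyridine ring was thought to draw a little electron density through the other nitrogen, which should slightly disfavour positive charge at N9. For the transition state the forecaster pictured a late, product-like structure, with the leaving bromine well stretched and the forming bond moderately longer than a finished ammonium bond. From all this the forecaster inferred one figure for the barrier and one length for each of the two changing bonds.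

Now the calculation. Both energies and geometries rest on OrbMol v2, a neural network potential. For what follows, gas-phase free energy (low modes treated after Grimme, 1 atm and 298 K) is meant, measured from the path's first minimum, where nothing else is named. The calculation puts this ring closure at a barrier of 26.7 kcal/mol. The blind guess of 24.0 kcal/mol for the barrier turned out 2.7 kcal/mol too low. The step also carries a reaction energy of 5.1 kcal/mol between the two end minima, with the products together as an ion pair. One starting conformer underlies the barrier.

Next, the bonding at the saddle point. The Wiberg bond orders were taken from GFN2-xTB. The two changing bonds come out with an N9-C2 bond order of 0.37 in the transition structure and a C2-Br8 bond order of 0.52.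

Then the lengths. The optimised structures give N9-C2 measuring 1.51 Å at the product end and an N9-C2 distance of 1.96 Å at the saddle. The forecast of 2.05 Å for N9-C2 turned out 0.09 Å too long. The carbon-bromine bond shows C2-Br8 at 1.95 Å at the start of the path and a C2-Br8 distance of 2.54 Å at the transition state. The guess of 2.50 Å for C2-Br8 ended up 0.04 Å too short. The potential was fitted to ωB97M-V with def2-TZVPD. The reaction energy is uphill only because nothing solvates the ions in the gas phase: in a polar solvent such a ring closure runs downhill, to the ammonium salt.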